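`CC(C)C/[CH:8]=[CH:9]/[CH2:5][SiH3:1]`

Look at the groups around the reacting atoms. A silyl group, the silicon atom Si1 carrying three hydrogens, sits on the methylene carbon C5. Next to C5 stands the alkene carbon C9, and at the other end of the double bond stands C8, which carries an isobutyl group. The step is drawn as `CC(C)C/[CH:8]=[CH:9]/[CH2:5][SiH3:1]>>CC(C)C[C@@H:8]([CH:9]=[CH2:5])[SiH3:1]`. As drawn, from left to right, this step is a 1,3-silyl shift of an allylsilane.

The starting molecule is an open chain with no ring. Its double bond, between C8 and C9, is drawn trans, with the isobutyl group on C8 and the methylene C5 on C9 on opposite sides. C8 and C9 each carry one hydrogen, and C5 carries two. Silicon is bound to one carbon, C5, besides its three hydrogens. Silicon is the one atom in the molecule other than carbon and hydrogen, and nothing carries a formal charge. A methylene links C8 to the branching carbon with its two methyl groups, and none of the bonds in that isobutyl group changes in this step. Reactant and product are isomers, and no other molecule takes part.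

Four bonds change. Si1-C5 breaks, and Si1-C8 is the new bond. C9-C8 drops to a single bond, and C5-C9 rises to a double bond. In the product `[CH2:5]=[CH:9][C@@H:8]([SiH3:1])CC(C)C`, C8 is a stereocentre that bears the silyl group, the isobutyl group, one hydrogen and a vinyl group made of C9 and C5, with C5 as its terminal methylene.

Both barriers are electronic energies in the gas phase, counted from the reactant at its lowest located minimum, on geometries from B3LYP-D3(BJ)/def2-SVP. This step's barrier is 51.1 kcal/mol at B3LYP-D3(BJ)/def2-SVP and 49.7 kcal/mol at B3LYP-D3(BJ)/def2-TZVP: it moves by -1.4 kcal/mol. The 138 steps of its class computed alike show -1.3 kcal/mol in the median for that change, eight of ten between -1.6 kcal/mol and -0.9 kcal/mol: this step lies inside that span. What to allow for on a next step of this class computed alike: 0.4 kcal/mol around the barrier at B3LYP-D3(BJ)/def2-SVP with the class's median added, as in eight of ten or more of these steps. This step's own sum, 49.8 kcal/mol, misses its barrier at B3LYP-D3(BJ)/def2-TZVP by 0.1 kcal/mol: within the allowance; without the median added the miss is 1.4 kcal/mol; this step is one of the 138 steps counted.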